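`Br[c:4]1o[cH:2][cH:1][cH:5]1.C=CC(=O)[CH:6]=[CH2:7]`

Let us draw the ring of atoms in which the bonds change: C4, C5, C1 and C2 from the bromofuran `Br[c:4]1[cH:5][cH:1][cH:2]o1`, then C7 and C6 from one vinyl arm of the divinyl ketone `C=CC(=O)[CH:6]=[CH2:7]`. At the saddle point these reacting atoms form a ring of six, and its shape is endo, with the enone s-cis. We read the changes off the drawing. C4-C6 forms, and C4 is the carbon that carries the bromine. C2-C7 forms at the other carbon next to the ring oxygen. C4-C5 drops to a single bond, C1-C2 drops to a single bond, and C6-C7 drops to a single bond. C5-C1 rises to a double bond. What we end with is the oxygen-bridged bicycle `C=CC(=O)[C@H]1C[C@H]2C=C[C@]1(Br)O2`, with the second vinyl group and the carbonyl group untouched.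

The saddle point and the minima on both sides were optimised at B3LYP-D3(BJ)/def2-SVP; every other level is a single point on those structures. How high is the barrier, and how does the number differ from one level to another? Before any energy goes on the board we fix our convention: what follows is electronic energy at B3LYP-D3(BJ)/def2-SVP in the gas phase wherever nothing else is named, with each barrier counted from the separated molecules.

We take the shifts before the barriers, and we begin by keeping the method and changing only the basis set: going from B3LYP-D3(BJ)/def2-SVP to B3LYP-D3(BJ)/6-31G(d)//B3LYP-D3(BJ)/def2-SVP, in electronic energy in the gas phase, moves the barrier, counted from the separated molecules, by 0.6 kcal/mol, which counts as about the same. In that same second basis set with another method, going from B3LYP-D3(BJ)/def2-SVP to M06-2X/6-31G(d)//B3LYP-D3(BJ)/def2-SVP, in electronic energy in the gas phase, raises the barrier, counted from the separated molecules, by 2.4 kcal/mol. Next on our board, going from B3LYP-D3(BJ)/def2-SVP to PBE0-D3(BJ)/def2-TZVP//B3LYP-D3(BJ)/def2-SVP, in electronic energy in the gas phase, moves the barrier, counted from the separated molecules, by 0.8 kcal/mol, which counts as about the same. With that basis set retained, going from B3LYP-D3(BJ)/def2-SVP to ωB97M-V/def2-TZVP//B3LYP-D3(BJ)/def2-SVP, in electronic energy in the gas phase, raises the barrier, counted from the separated molecules, by 5.3 kcal/mol. For the remaining level, going from B3LYP-D3(BJ)/def2-SVP to ωB97X-D/def2-SVP//B3LYP-D3(BJ)/def2-SVP, in electronic energy in the gas phase, raises the barrier, counted from the separated molecules, by 3.8 kcal/mol.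

Now we write the barriers themselves under one another, in the same order of levels: keeping the structures of the saddle point and of the minima on both sides as B3LYP-D3(BJ)/def2-SVP gave them, the barrier in electronic energy above the separated molecules in the gas phase is 9.7 kcal/mol at B3LYP-D3(BJ)/def2-SVP, 9.1 kcal/mol at B3LYP-D3(BJ)/6-31G(d), 12.0 kcal/mol at M06-2X/6-31G(d), 8.9 kcal/mol at PBE0-D3(BJ)/def2-TZVP, 15.0 kcal/mol at ωB97M-V/def2-TZVP and 13.5 kcal/mol at ωB97X-D/def2-SVP.

What does the step give back once both new bonds are closed? At the geometry's own level we write down a reaction energy of -13.4 kcal/mol in electronic energy between the separate, relaxed molecules of the two sides at B3LYP-D3(BJ)/def2-SVP in the gas phase. The second basis set yields a reaction energy of -15.9 kcal/mol in electronic energy between the separate, relaxed molecules of the two sides at B3LYP-D3(BJ)/6-31G(d)//B3LYP-D3(BJ)/def2-SVP in the gas phase. Then comes a reaction energy of -19.7 kcal/mol in electronic energy between the separate, relaxed molecules of the two sides at M06-2X/6-31G(d)//B3LYP-D3(BJ)/def2-SVP in the gas phase. Below it we note a reaction energy of -18.8 kcal/mol in electronic energy between the separate, relaxed molecules of the two sides at PBE0-D3(BJ)/def2-TZVP//B3LYP-D3(BJ)/def2-SVP in the gas phase. The next line is a reaction energy of -17.8 kcal/mol in electronic energy between the separate, relaxed molecules of the two sides at ωB97M-V/def2-TZVP//B3LYP-D3(BJ)/def2-SVP in the gas phase. The bottom line of the board is a reaction energy of -18.4 kcal/mol in electronic energy between the separate, relaxed molecules of the two sides at ωB97X-D/def2-SVP//B3LYP-D3(BJ)/def2-SVP in the gas phase.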